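`CCC/[C:2](C)=[S+:5]/[O-:8].FC(F)(F)C[C:9]#[CH:6]`

Bonds to make: C2-C9 and O8-C6. Both are new, and no atom leaves: everything in the two partners ends up in the one product. Written out, the reaction is `CCC/[C:2](C)=[S+:5]/[O-:8].FC(F)(F)C[C:9]#[CH:6]>>CCC[C@:2]1(C)[S:5][O:8][CH:6]=[C:9]1CC(F)(F)F`. As drawn, from left to right, this step is a 1,3-dipolar cycloaddition of a sulfine (a thiocarbonyl oxide) to an alkyne.

Reading the left side: C2 is the carbon of the sulfine, with a methyl and a propyl group on it, and it is double-bonded to S5. S5 carries the formal plus charge. O8, bonded to S5, carries the formal minus charge. So C2, S5 and O8 make a chain of three atoms with a carbon end and an oxygen end. In the alkyne, C9 and C6 are joined by a triple bond. C6 is the terminal carbon with its hydrogen, and C9 is the inner carbon, holding a methylene that leads on to a trifluoromethyl group. C2-C9 joins the carbon end of the chain to the inner alkyne carbon, and O8-C6 joins the oxygen end to the terminal one.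

The drawn product has a five-membered ring: C2, S5, O8, C6, C9. C2-S5 drops to a single bond in that ring, C9-C6 is a double bond there, and S5-O8 is drawn single on both sides. C6 keeps its hydrogen, C9 keeps its side chain, and C2 keeps its methyl and propyl groups.

Conventions for these notes: energies are given in electronic energy at B3LYP-D3(BJ)/def2-SVP in the gas phase, unless something else is named, and a barrier is counted from the complex of the two partners. Bond orders are Wiberg bond orders in the IAO basis.

Now along the path, from the reactant end. Open for me: where the transition state lies and how high the barrier is. The atoms to watch are C2 and C9 on one side of the ring, O8 and C6 on the other. At 25% of the stretch of the path in which the bonds change the electronic energy at B3LYP-D3(BJ)/def2-SVP in the gas phase is 18.7 kcal/mol above the complex of the two partners, with C2-C9 at 2.46 Å (bond order 0.16), O8-C6 at 2.20 Å (0.20).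

Where does the transition state lie? The transition state comes at 38% of the stretch of the path in which the bonds change. Early or late, going by the bonds? Judged by how far the bond changes have come, the transition state is early. How high is the saddle point? The climb comes out as a barrier in electronic energy above the complex of the two partners at B3LYP-D3(BJ)/def2-SVP in the gas phase that comes to 20.8 kcal/mol. Beside it stands a barrier in electronic energy above the complex of the two partners at ωB97M-V/def2-TZVP//B3LYP-D3(BJ)/def2-SVP in the gas phase that comes to 28.5 kcal/mol. The path has a single stage.

Back to C2, C9, O8 and C6 for the next look. At 75% of the stretch of the path in which the bonds change the electronic energy at B3LYP-D3(BJ)/def2-SVP in the gas phase is 7.4 kcal/mol below the complex of the two partners, with C2-C9 at 1.94 Å (bond order 0.78), O8-C6 at 1.59 Å (0.89). At 75% of that stretch the path is not yet at its end: the energy there lies 47.0 kcal/mol above the minimum at the product end of the path. The calculation gives a -54.4 kcal/mol reaction energy in electronic energy between the minima at the two ends of the path at B3LYP-D3(BJ)/def2-SVP in the gas phase. Oxidised sulfur needs a larger basis than def2-SVP. With the geometries unchanged, a better level, ωB97M-V/def2-TZVP, gives this step a reaction energy of -44.2 kcal/mol.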